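Which bonds have to be made and broken in `C/[N:1]=[CH:6]\N.N[NH:5][CH:8]=O>>C[N:1]([CH:8]=O)[C@H:6](N)[NH:5]N`, and how high is the barrier of this step? The class of this step gathers steps that start from two molecules, drawn from a public data set and recomputed at one level, in each of which, as here, two carbon-nitrogen bonds form, a carbon-nitrogen bond breaks and a carbon-nitrogen double bond becomes a single bond. The class takes in which changing bonds share an atom and leaves out all else in a structure; in size the members go up to 10 non-hydrogen atoms. C6-N5 and N1-C8 have to be made, N5-C8 has to be broken, and C6-N1 drops to a single bond. One molecule, `C/[N:1]=[CH:6]\N`, is an amidine: N1 bears a methyl group and is doubly bonded to C6, and C6 bears a hydrogen and an amino group. The other, `N[NH:5][CH:8]=O`, is a hydrazide: N5 bears a hydrogen and an amino group and is singly bonded to C8, the carbon of a formyl group. The reacting atoms are N1, C6, N5 and C8; at the saddle point they form a ring of four atoms, in which N1 and N5 each stand between C6 and C8. In the product, `C[N:1]([CH:8]=O)[C@H:6](N)[NH:5]N`, C6 is a stereocentre that bears N1, N5, a hydrogen and the amino group, N1 bears the formyl group beside its methyl group, and N5 bears C6 in place of the formyl group. Measured from the separated molecules, the two barriers share one level, B3LYP-D3(BJ)/def2-SVP in the gas phase, which also gave geometries and harmonic frequencies; in this class two molecules meet at the saddle point. The zero-point energy is the vibrational energy left at absolute zero; the saddle point's share less the starting point's is added to the electronic barrier. A correction of +1.7 kcal/mol leads from this step's barrier of 37.9 kcal/mol in electronic energy to 39.6 kcal/mol with zero-point energy. 102 steps of the class are counted: their median correction is +1.2 kcal/mol, and four of five run from +0.1 kcal/mol to +1.9 kcal/mol; this step's correction lies inside that range. With only the electronic barrier of a further step in hand: add 1.2 kcal/mol, keep 1.1 kcal/mol as margin; at least four of five counted steps lay inside. Applied here the rule yields 39.1 kcal/mol, the calculation 39.6 kcal/mol; that leaves 0.5 kcal/mol, which is inside the margin.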